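Which bonds have to be made and broken here? Read them off the labels of this reaction: `c1cc([CH:8]=[CH2:7])cs1.Fc1cc(F)cc([C:1](=[O:3])[O:4][OH:10])c1>>c1cc([C@@H:8]2[CH2:7][O:10]2)cs1.Fc1cc(F)cc([C:1]([OH:3])=[O:4])c1`. The step drawn here, read from left to right, is an epoxidation of an alkene by a peracid (the Prilezhaev reaction). C7-O10 and C8-O10 are the two carbon-oxygen bonds to make, and H10-O3 is the third new bond. O10-O4 and O10-H10 are the two bonds to break.

What are the two molecules? The alkene is a thiophene with a vinyl group on one ring carbon. That ring has five members, four carbons and one sulfur, and the carbon carrying the vinyl group is one atom removed from the sulfur. Now look at the reacting atoms. C7 is the methylene end, with two hydrogens. C8 carries one hydrogen and the thiophene ring. C7-C8 is the double bond of the vinyl group, and it drops to a single bond.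

And the partner? It is a peracid built on a benzene ring with two fluorine atoms, each meta to the ring carbon that carries C1. C1 has a double bond to O3 and a single bond to O4. O4 is joined to O10, and O10 bears H10. Which oxygen does the alkene receive? O10, the outer oxygen of that chain. At C1, the two oxygens exchange roles: C1-O3 drops to a single bond, and O4-C1 rises to a double bond.

What is new on the right? A three-membered ring of C7, C8 and O10 on the thiophene, and a carboxylic acid in which O3 bears the former H10.

Gas phase, electronic energies, barriers from the separated molecules; the geometries come from B3LYP-D3(BJ)/def2-SVP. -4.2 kcal/mol: by so much this step's barrier moves from B3LYP/def2-SVP, 13.9 kcal/mol, to B3LYP-D3(BJ)/def2-SVP, 9.7 kcal/mol. The 149 steps of its class computed alike show -4.3 kcal/mol in the median for that change, eight of ten between -5.4 kcal/mol and -3.5 kcal/mol: this step lies inside that span. The barrier at B3LYP/def2-SVP with the class's median added came within 1.1 kcal/mol of the barrier at B3LYP-D3(BJ)/def2-SVP in eight of ten or more of these steps: allow for as much on a next step of the class. For this step the sum is 9.6 kcal/mol and the barrier at B3LYP-D3(BJ)/def2-SVP 9.7 kcal/mol: 0.1 kcal/mol apart, within the allowance.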